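`Cl[C:2]1=[CH:8][CH:6]=[CH:7]C1.N#C[C:3]#[CH:4]`

C2-C4 and C7-C3 have to be made, and C8-C6, C2-C8, C6-C7 and C4-C3 have to change their order, as the labels in this drawing show: `Cl[C:2]1=[CH:8][CH:6]=[CH:7]C1.N#C[C:3]#[CH:4]>>N#C[C:3]1=[CH:4][C@:2]2(Cl)C[C@H:7]1[CH:6]=[CH:8]2`. As drawn, from left to right, this step is a Diels-Alder reaction with an alkyne as the dienophile.

The diene, `Cl[C:2]1=[CH:8][CH:6]=[CH:7]C1`, is a five-membered carbon ring bearing one chlorine atom. Going round the ring, the atoms are C2, C8, C6, C7 and an unlabelled methylene carbon that closes back onto C2. C2 carries the chlorine and has a double bond to C8. C8 and C6 each carry one hydrogen and are joined by a single bond. C6 has a double bond to C7, and C7 carries one hydrogen. The four-carbon run from C2 to C7 is the diene unit, and its two ends, C2 and C7, are the two ring atoms bonded to the methylene carbon.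

The alkyne, `[CH:4]#[C:3]C#N`, has its triple bond between C3 and C4. C3 carries the cyano group and C4 carries one hydrogen. As drawn, the chlorine-bearing C2 bonds to the hydrogen-bearing C4, and the hydrogen-bearing C7 bonds to the cyano-bearing C3.

C2-C4 forms and C7-C3 forms. In the diene unit, C2-C8 drops to a single bond, C6-C7 drops to a single bond, and C8-C6 rises to a double bond. In the alkyne, C4-C3 drops from a triple to a double bond. No atom leaves either molecule.

The product, `N#C[C:3]1=[CH:4][C@@:2]2(Cl)[CH:8]=[CH:6][C@@H:7]1C2`, is a bicycle. C2 and C7 are its bridgeheads, joined by three links: the methylene carbon, the C8-C6 unit and the C4-C3 unit. C2 keeps its chlorine at one bridgehead, C7 keeps its hydrogen at the other, and C3 and C4 keep the cyano group and the hydrogen.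

Counted from the separated molecules; in this class two molecules meet at the saddle point; all at B3LYP-D3(BJ)/def2-SVP, geometries and harmonic frequencies too, as ideal gases at 298.15 K and 1 atm each. A Gibbs free energy of activation adds to the electronic barrier the changes in zero-point energy, thermal enthalpy and, times minus the temperature, entropy. The barrier goes from 10.8 kcal/mol in electronic energy to 23.1 kcal/mol in free energy: by +12.3 kcal/mol. By itself the entropy term is +11.9 kcal/mol: two molecules that moved freely are one unit at the saddle point, and that motion is now vibration. 78 reactions of the class are counted: their median correction is +12.2 kcal/mol, and four of five run from +11.3 kcal/mol to +12.6 kcal/mol; here it lies inside that range. A margin of 0.9 kcal/mol around the electronic barrier plus 12.2 kcal/mol took in at least four in five of these reactions: keep it for a further reaction. This reaction's own sum, 23.0 kcal/mol, misses the computed 23.1 kcal/mol by 0.1 kcal/mol: inside the margin.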